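The reactant `CCC[C:8]([C-:1](S(C)(=O)=O)[N+:4](C)=[CH2:9])=[O:7]` carries a methylsulfonyl group on C1, the carbon with the formal negative charge. C1 is also bonded to N4 and to the carbonyl carbon C8. N4 holds the formal positive charge, a methyl group and a double bond to the methylene carbon C9. C8 bears a propyl chain and a double bond to O7. The product `CCC[C:8]1=[C:1](S(C)(=O)=O)[N:4](C)[CH2:9][O:7]1` has no formal charges and contains a five-membered ring. The step drawn here, read from left to right, is a ring closure of an acyl azomethine ylide to a 4-oxazoline. The new bond is C9-O7, between the methylene carbon and the carbonyl oxygen of the reactant. It closes the ring, whose atoms run O7, C8, C1, N4, C9. No bond breaks. N4-C9 drops to a single bond, and C8-O7 drops to a single bond. C1-C8 rises to a double bond within the ring. In the product, C1 is a ring carbon bearing the methylsulfonyl group, and N4 is a neutral ring nitrogen bearing the methyl group. C8 carries the propyl chain and is bonded to the ring oxygen O7, and C9 is a methylene carbon between N4 and O7. One set of geometries, optimised at B3LYP-D3(BJ)/def2-SVP, serves both levels; each reaction energy is taken between the reactant and the product, each at its lowest located minimum; all energies are electronic energies in the gas phase. The reaction energy of this step is -17.5 kcal/mol at M06-2X/def2-TZVP, -18.0 kcal/mol at ωB97M-V/def2-TZVP, a shift of -0.5 kcal/mol. Within the class, over 55 counted steps, shifts run from -1.5 kcal/mol to -0.7 kcal/mol in eight cases of ten, with a median of -1.2 kcal/mol; this step, one of those counted, lies over that span. For a further step of this class, the estimate of the reaction energy at ωB97M-V/def2-TZVP is the value at M06-2X/def2-TZVP less 1.2 kcal/mol, usually to within 0.5 kcal/mol, as far as that span reaches from the median; it is the shift's spread that the margin measures: how near either level comes to the true value is another matter. Worked on this step, -17.5 kcal/mol less 1.2 kcal/mol makes -18.7 kcal/mol, where ωB97M-V/def2-TZVP gives -18.0 kcal/mol; the difference, 0.7 kcal/mol, is outside the margin; taken over unchanged, the value at M06-2X/def2-TZVP would lie 0.5 kcal/mol from the one at ωB97M-V/def2-TZVP: closer than the rule's estimate.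

How often such an estimate holds was counted on some computed cases of the class; for further cases it may hold less often.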